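The bonds to be made and broken are those marked by the labels in `C=[C:4](C/[C:1](C)=[CH:9]\N)[C:8](C)=O>>C=[C:4]1C[C@:1]1(C)[C@H:9](N)[C:8](C)=O`. Sorted by what happens to the bonds, this step stands with steps that start from one molecule, from a public data set, recomputed at one level, in which likewise two carbon-carbon bonds form, a carbon-carbon bond breaks and a carbon-carbon double bond becomes a single bond. In the steps of one class the same bonds change and the same ones share an atom; the members have at most 10 non-hydrogen atoms. C8-C9 and C4-C1 are the two bonds to form, C8-C4 is the one to break, and C1-C9 drops to a single bond in the same step. The reactant is one open-chain molecule with two carbon-carbon double bonds, separated by a single methylene carbon. C4 carries a terminal methylene through a double bond, the ketone carbon C8, and the linker methylene that joins it to C1. C8 bears the ketone oxygen and a methyl group. C1 bears a methyl group and is double-bonded to C9, and C9 bears the amino group and one hydrogen. At the saddle point C1, C4, C8 and C9 form a ring of four atoms. The product has a new ring of three atoms, closed by C4-C1 and made up of C4, C1 and the linker methylene. C4 now bears the exocyclic methylene of that ring; C1 bears its methyl group and C9 as a ring substituent. C9, now saturated, bears hydrogen, the amino group and the acetyl group through C8. C1 and C9 are both drawn as stereocentres. In this class one molecule passes through the saddle point; level, geometries and harmonic frequencies: B3LYP-D3(BJ)/def2-SVP, gas phase; both barriers count from the minimum at the reactant end of the path. A barrier with zero-point energy is the electronic barrier plus the change in the energy that vibrations retain at absolute zero. In electronic energy the barrier is 78.3 kcal/mol, with zero-point energy 76.8 kcal/mol: this step's correction comes to -1.5 kcal/mol. 257 of this class's steps give a median correction of -2.0 kcal/mol; their middle four fifths span -3.1 kcal/mol to -1.3 kcal/mol; the step told here lies inside that range. For a further step of the class: its electronic barrier less 2.0 kcal/mol, margin 1.1 kcal/mol: enough in at least four of five counted steps. On this step the rule predicts 76.3 kcal/mol, the calculation finds 76.8 kcal/mol, 0.5 kcal/mol away, inside the margin.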